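Notes to self on the cycloaddition of `N#C[C:1]([CH:8]=[CH2:7])=[CH2:2]` with `C/[CH:9]=[CH:6]/C#N`. The bonds that change: in the two para paths C7-C6 forms and C2-C9 forms; in the two meta paths C7-C9 forms and C2-C6 forms. Inside the diene, C7-C8 drops to a single bond, C1-C2 drops to a single bond, and C8-C1 rises to a double bond. In the alkene partner C6-C9 drops to a single bond. No bond breaks outright. The reacting atoms form a ring of six atoms at the saddle point on all four routes.

Where the groups sit: C1 of the diene carries a cyano group, C2 and C7 are the two methylene ends. In the other molecule C6 carries a cyano group and C9 carries the methyl group. The fork is therefore double. One choice is which methylene end meets C6. The other choice is endo or exo. That gives four paths: endo para to `C[C@@H]1CC(C#N)=CC[C@H]1C#N`, exo meta to `C[C@@H]1CC=C(C#N)C[C@H]1C#N`, exo para to `C[C@H]1CC(C#N)=CC[C@@H]1C#N`, endo meta to `C[C@H]1CC=C(C#N)C[C@@H]1C#N`. The para products are drawn as mirror images of each other, as are the meta products, but each path gives both enantiomers.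

Questions to answer. How far have the new bonds come at each saddle point? Do the two new bonds of a path move evenly? How high is each barrier from the common zero? Do the four products differ in energy?

Convention for what comes next: charges are IAO charges and bond orders are Wiberg bond orders in the IAO basis, at B3LYP-D3(BJ)/def2-SVP.

Endo para: the two forming bonds have made 35% of their change in bond order on average at the transition state of the endo para path. The four ring-closing carbons there are C7 with a charge of -0.24 e, C2 with a charge of -0.24 e and C6 with a charge of -0.18 e. The methyl-bearing end is C9 with a charge of -0.09 e.

Exo meta: the two forming bonds have made 35% of their change in bond order on average at the transition state of the exo meta path. As for the pair of new bonds, C7-C9 and C2-C6 are about equally far along at the transition state of the exo meta path. The alkene carbons here are C9 with a charge of -0.06 e at the transition state of the exo meta path and C6 with a charge of -0.20 e.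

Exo para: the two forming bonds have made 37% of their change in bond order on average at the transition state of the exo para path. For the pair of new bonds, at the transition state of the exo para path, C2-C9 is further along than C7-C6. The alkene carbons are C6 with a charge of -0.19 e at the transition state of the exo para path and C9 with a charge of -0.07 e.

Endo meta: the two forming bonds have made 34% of their change in bond order on average at the transition state of the endo meta path. Again looking at the two new bonds, at the transition state of the endo meta path, C7-C9 and C2-C6 are about equally far along. The alkene carbons are C9 with a charge of -0.08 e at the transition state of the endo meta path and C6 with a charge of -0.19 e.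

Position of the saddle points overall: the transition state is early in all four paths.

Now the energies. The convention: energies are given in electronic energy at ωB97M-V/def2-TZVP//B3LYP-D3(BJ)/def2-SVP in the gas phase, unless something else is named, and a barrier is counted from the separated molecules.

The four barriers side by side, in rising order of the barrier in electronic energy above the separated molecules at ωB97M-V/def2-TZVP//B3LYP-D3(BJ)/def2-SVP in the gas phase: the exo para path, 19.9 kcal/mol, and the exo meta path, 20.1 kcal/mol, about the same; the endo para path, 22.0 kcal/mol, and the endo meta path, 22.8 kcal/mol, about the same. The spread comes out as a range of 2.9 kcal/mol between the lowest and the highest value of the barrier in electronic energy above the separated molecules at ωB97M-V/def2-TZVP//B3LYP-D3(BJ)/def2-SVP in the gas phase in the series.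

Endo against exo with the para bonds kept: the barrier in electronic energy above the separated molecules at ωB97M-V/def2-TZVP//B3LYP-D3(BJ)/def2-SVP in the gas phase of the endo para path lies 2.1 kcal/mol above that of the exo para path. Changing both choices at once: the barrier in electronic energy above the separated molecules at ωB97M-V/def2-TZVP//B3LYP-D3(BJ)/def2-SVP in the gas phase of the endo meta path lies 2.9 kcal/mol above that of the exo para path.

What about the product side? The computed values run in rising order of the reaction energy in electronic energy between the separate, relaxed molecules of the two sides at ωB97M-V/def2-TZVP//B3LYP-D3(BJ)/def2-SVP in the gas phase: the endo para path, -46.8 kcal/mol, and the exo para path, -46.8 kcal/mol, and the endo meta path, -46.5 kcal/mol, and the exo meta path, -46.5 kcal/mol, about the same.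

What sets the saddle points apart? The evenness of the two new bonds is one measure that the calculation offers for all four, in rising order of the synchronicity at the transition state: the exo para path, 0.76, and the endo para path, 0.79, about the same; the exo meta path, 0.93, and the endo meta path, 0.97, about the same.

A check at the level of the geometries themselves, path by path. Endo para has a barrier on the endo para path of 15.3 kcal/mol in electronic energy above the separated molecules at B3LYP-D3(BJ)/def2-SVP in the gas phase. Exo meta has a barrier on the exo meta path of 14.1 kcal/mol in electronic energy above the separated molecules at B3LYP-D3(BJ)/def2-SVP in the gas phase. Exo para has a barrier on the exo para path of 13.1 kcal/mol in electronic energy above the separated molecules at B3LYP-D3(BJ)/def2-SVP in the gas phase. Endo meta has a barrier on the endo meta path of 16.4 kcal/mol in electronic energy above the separated molecules at B3LYP-D3(BJ)/def2-SVP in the gas phase.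

Back to the two exo routes, which differ only in which methylene end meets C6: the barrier in electronic energy above the separated molecules at ωB97M-V/def2-TZVP//B3LYP-D3(BJ)/def2-SVP in the gas phase of the exo para path and that of the exo meta path lie 0.2 kcal/mol apart, which counts as about the same. Verdict to remember: the exo para path and the exo meta path lie too close to name a winner.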